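The forecaster thought of the tether before anything else. Let us draw what it saw: `OC/[C:4](=[CH:9]\COC[CH:5]=[CH2:6])[CH:8]=[CH2:3]>>OC[C:4]1=[CH:8][CH2:3][CH2:6][C@@H:5]2COC[C@@H:9]21`.

We read the board slowly. On the left stands one open chain with a run of four carbons, C3, C8, C4 and C9, carrying two double bonds, C8-C3 and C9-C4, and a hydroxymethyl group on C4. At the other end of the chain we find a terminal double bond, C5-C6. A link of three atoms, an oxygen between two methylene groups, joins C9 to C5. On the right we count two fused rings, a five-membered one holding the oxygen and a six-membered one holding the remaining double bond. Two bonds form, C9-C5 and C3-C6. C4-C8 rises to a double bond, while C9-C4, C8-C3 and C5-C6 each drop to a single bond.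

The step drawn here, read from left to right, is an intramolecular Diels-Alder reaction.

Now we go back to the forecaster. The forecaster judged that the alkene end carried no activating group. It reasoned that the hydroxymethyl group on the diene would be only a weak donor. The forecaster concluded that little electronic polarisation and no strong push on the barrier should be present. It thought that the tether would bring an entropic benefit, and that the change of two pi bonds into two sigma bonds would do the rest. The forecaster assumed that the reactant would start from an extended conformer. It expected the reactant to turn its diene into the reactive form and fold the tether on the way up, and it reasoned that this conformational cost should come on top of the intrinsic barrier. The forecaster concluded that the barrier should lie somewhat above that of a simple parent reaction.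

For the bonds the forecaster pictured an uneven saddle point. The forecaster reasoned that the short chain should hold C9-C5 closer, and that this bond should form between the more substituted centres. It expected C9-C5 to be the more advanced of the two. It expected C3-C6 between the two terminal methylene carbons to lag. The forecaster concluded that both bonds would still be well over their final lengths, and that the transition state would sit at a central position on the path.

That is the reasoning from the structures, and now we turn to the calculation. Before any energy goes on the board, we fix the bookkeeping: unless something else is named, barriers are counted from the reactant at its lowest located minimum and given in electronic energy, in the gas phase, at ωB97M-V/def2-TZVP//B3LYP-D3(BJ)/def2-SVP. How high is the climb from the open chain to the saddle point? Level after level on the same structures (the saddle point and the minima on both sides, from B3LYP-D3(BJ)/def2-SVP), the barrier in electronic energy above the reactant at its lowest located minimum in the gas phase reads 18.5 kcal/mol at B3LYP-D3(BJ)/def2-SVP, 21.0 kcal/mol at B3LYP-D3(BJ)/def2-TZVP, 20.5 kcal/mol at M06-2X/6-31G(d), 24.6 kcal/mol at ωB97X-D/def2-TZVP and 23.4 kcal/mol at ωB97M-V/def2-TZVP. The blind forecast of 27.0 kcal/mol for the barrier in electronic energy above the reactant at its lowest located minimum at ωB97M-V/def2-TZVP//B3LYP-D3(BJ)/def2-SVP in the gas phase was 3.6 kcal/mol too high.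

Where does the step end? The calculation arrives at a reaction energy that comes to -43.1 kcal/mol between the reactant and the product, each at its lowest located minimum, in electronic energy at ωB97M-V/def2-TZVP//B3LYP-D3(BJ)/def2-SVP in the gas phase.

Next we look at the saddle point itself, bond by bond, starting with the bond that closes the ring holding the oxygen. The optimised structure has C9-C5 measuring 2.26 Å at the transition state. The forecast of 2.15 Å for C9-C5 was 0.11 Å too short, which counts as a hit. We turn to the other new bond. In the computed geometry we write down C3-C6 measuring 2.30 Å. The forecast of 2.30 Å for C3-C6 was exactly right, which counts as a hit. For scale, we set beside them C9-C5 measuring 1.55 Å at the product end of the path and C3-C6 measuring 1.54 Å.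

We need one more yardstick on the board: by bond order is meant the Wiberg bond order in the IAO basis, by charge the IAO charge, at B3LYP-D3(BJ)/def2-SVP. The bond order of C9-C5 at the transition state, 0.30, and that of C3-C6, 0.34, are about the same. The diene carbons carry a bond order of 1.33 for C4-C8 at the transition state, a bond order of 1.48 for C9-C4 and a bond order of 1.55 for C8-C3. The alkene end stands with a bond order of 1.56 for C5-C6.

Do the two new bonds move as a pair along the path? Along the path C3-C6 and C9-C5 change together, and the path runs in one stage. How far have they come at the saddle point? C9-C5 has covered 31% of the way to its product bond order at the transition state, and C3-C6 has covered 34% of the way to its product bond order. At the transition state, C3-C6 and C9-C5 are about equally far along. The two forming bonds have made 32% of their change in bond order on average at the transition state. The blind forecast that the transition state would be central does not hold: the saddle point is early.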